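`CC[C@H:9]1[O:6][C:5](=O)[C:8]1(C)C>>CC[CH:9]=[C:8](C)C.O=[C:5]=[O:6]`

`C[C:8]1(C)[C:5](=O)[O:6][C@@H:9]1c1ccoc1>>C[C:8](C)=[CH:9]c1ccoc1.O=[C:5]=[O:6]`

Taken from left to right as drawn, the one reaction is a loss of carbon dioxide from a beta-lactone ([2+2] cycloreversion to an alkene) and so is the other.

The single change between the two structures is the group on C9: the ethyl member carries an ethyl chain there, the 3-furyl member a furan ring joined through a ring carbon that has no bond to the ring oxygen. On the left-hand side of each reaction stands one molecule, a four-membered ring that holds one oxygen and three carbons. Round the ring, C9 is bonded to O6, O6 to C5, C5 to C8 and C8 to C9; C5 also bears a carbonyl oxygen, C8 two methyl groups, and C9 a hydrogen and the group that varies. On the right-hand side stand two separate molecules, an alkene and carbon dioxide. For both members the drawing reads the same way. C8-C5 breaks and C9-O6 breaks, which opens the ring in two places. C8-C9 rises to a double bond, and this is the double bond of the alkene. O6-C5 rises to a double bond, and C5 with its two oxygens is the carbon dioxide. The changed group sits on C9 itself, an atom whose bonds change: on the left-hand side on a ring carbon bonded to O6, on the right-hand side on an alkene carbon. The carbon dioxide holds none of it.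

Two reaction energies within 1.0 kcal/mol of each other are too close to call; otherwise the more negative one is named as the lower; only the medium changes; the reaction energies stay electronic and at B3LYP-D3(BJ)/def2-SVP; for both members the reaction energy is taken between the separate, relaxed molecules of the two sides, right-hand side less left-hand side; the four numbers rest on the structures optimised in the gas phase.

In the gas phase, -7.7 kcal/mol is computed as the reaction energy of the ethyl member, -11.6 kcal/mol as that of the 3-furyl member, so that the 3-furyl member lies 3.9 kcal/mol lower.

The ethyl member has a reaction energy of -4.3 kcal/mol in a conductor-like polarizable continuum model of acetonitrile, the 3-furyl member one of -9.3 kcal/mol; the difference comes to 5.0 kcal/mol, and the lower value belongs to the 3-furyl member.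

The difference, the 3-furyl member's reaction energy less the ethyl member's, is what a formal exchange would cost or give: the 3-furyl member's reaction forwards together with the ethyl member's backwards.

The ethyl member's reaction energy shifts by +3.4 kcal/mol between the gas phase and the conductor-like model of acetonitrile; the 3-furyl member's shifts by +2.3 kcal/mol: the difference goes from -3.9 kcal/mol to -5.0 kcal/mol, a change of 1.1 kcal/mol.

Within the class (196 counted pairs from 106 reactions), the median shift of a reaction energy is 2.7 kcal/mol in size, the median change of a difference 0.6 kcal/mol; eight in ten differences change by 1.0 kcal/mol or less; a lower member is named in the gas phase in 140 pairs; in the conductor-like model of acetonitrile that member stays lower in 120, gives way in none, and the call is too close in 20; that count includes this pair.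

Given a further pair from this class, the difference in the conductor-like model of acetonitrile can be put equal to the one in the gas phase, a rule that is off by 1.0 kcal/mol or less eight times out of ten; of the 140 ranked pairs the ranking survives in 120; the 0.6 kcal/mol of a difference compares with 2.7 kcal/mol for a reaction energy on its own: at least double; the counts compare one setting with the other and give no verdict on the continuum model.

In this pair the difference changes by 1.1 kcal/mol, outside the rule's 1.0 kcal/mol; in the gas phase as in the conductor-like model of acetonitrile, the lower reaction energy belongs to the 3-furyl member.

How often such an estimate holds was counted on some computed cases of the class; for further cases it may hold less often.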